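Every bond stays put on both sides of this step. The amide, the thiazole and the indoline with its phenyl group all stay as drawn. Here is the molecule. `s1c(ncc1C[NH:7][C@@H:8]1[CH2:4][CH2:2][C@@H:3]([OH:6])[CH2:1][CH2:5]1)C(=O)N1CCc2c(cccc21)-c1ccccc1` I follow the saturated carbon ring, C8-C5-C1-C3-C2-C4. C8 holds N7, and N7 leads through a methylene to the thiazole. C3 holds O6, the hydroxyl. These two carbons face each other across the ring. Only this ring moves. The step is a cyclohexane ring leaving its chair. In the chair, N7 on C8 is equatorial and O6 on C3 is equatorial. From the chair the ring moves to a twist-boat. The origin of both energies and geometries is a neural network potential named OrbMol v2.

The forecaster saw a clean, unstrained start and reasoned that leaving it meant eclipsing torsions around part of the ring, passing a half-chair-like crest and relaxing into the new form, at a cost mainly that of the bare carbocycle. It judged the hydroxyl small and the methylene link free to swing away, and it pictured both heteroatoms staying roughly pseudo-equatorial, with only slight gauche and cross-ring contacts. It considered a bridge between O6 and N7 across a boat-like ring, but their opposite faces kept them from flagpole positions, and it ruled out any transannular hydrogen bond. It treated the amide and the indoline as spectators, as any folding of the side chain would be similar at both ends. It reasoned that electronegative substituents stiffen the torsions at C8 and C3 a little, which put the crest just above the parent ring's value. It also placed the end just above the parent ring's gap, as the start was so comfortable and the end gained no compensating interaction.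

Now I open the calculation. I keep the forecast beside each number. What does the step cost? Gas-phase electronic energy is meant, counted from the starting form. I read a climb of 11.4 kcal/mol to the saddle point. The path was followed from a single initial conformer. For the barrier the forecast was 10.8 kcal/mol, 0.6 kcal/mol too low. Where does the end land? Counted from the start, the final form is 5.8 kcal/mol higher. The guess of 5.9 kcal/mol for end minus start was 0.1 kcal/mol too high. I note the source of these energies. The potential imitates ωB97M-V in def2-TZVPD. I also read off a return barrier of 5.6 kcal/mol. And the ring's pucker? In the chair the ring's puckering amplitude is 0.57 Å, at the top of the barrier 0.59 Å, in the twist-boat 0.79 Å. One last note. This is the first leg of a ring inversion; the way on to the other chair was not computed.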